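What happens in this step, `CC(C)[C:4]([C-:7](C#N)[N+:3](C)=[CH2:8])=[O:1]>>CC(C)[C:4]1=[C:7](C#N)[N:3](C)[CH2:8][O:1]1`, and how high is its barrier?

The step drawn here, read from left to right, is a ring closure of an acyl azomethine ylide to a 4-oxazoline. C8-O1 is the bond that has to be made, and the drawing shows no bond broken outright. C4-O1 drops to a single bond, N3-C8 drops to a single bond, and C7-C4 rises to a double bond.

Now look at what sits on these atoms in the reactant. C8 is a methylene carbon, with two hydrogens and a double bond to N3. N3 carries the formal positive charge and a methyl group, and it is bonded to C7. C7 carries the formal negative charge and the cyano group, and it is bonded to C4. C4 is the carbonyl carbon, with O1 as its oxygen and an isopropyl group as its other substituent.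

The product has a new five-membered ring made of O1, C4, C7, N3 and C8. C8 is now a methylene carbon between N3 and O1, and neither formal charge remains.

The geometries come from B3LYP-D3(BJ)/def2-SVP; the barriers, electronic energies in the gas phase, count from the reactant at its lowest located minimum. 10.6 kcal/mol at B3LYP-D3(BJ)/def2-SVP, 9.0 kcal/mol at ωB97M-V/def2-TZVP: this step's barrier moves by -1.6 kcal/mol between the two. That move has a median of -2.0 kcal/mol in its class (55 steps computed alike) and runs from -2.6 kcal/mol to -0.7 kcal/mol in eight of ten: this step lies inside that span. The barrier at ωB97M-V/def2-TZVP of a next step computed alike is estimated by its barrier at B3LYP-D3(BJ)/def2-SVP with the class's median added, give or take 1.3 kcal/mol: in eight of ten cases or more a counted step stayed within the allowance. This step's own barriers, 10.6 kcal/mol at B3LYP-D3(BJ)/def2-SVP and 9.0 kcal/mol at ωB97M-V/def2-TZVP, differ by 1.6 kcal/mol; after the median is added the sum, 8.6 kcal/mol, stands 0.4 kcal/mol away, within the allowance. This step is itself among the 55 steps counted.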